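`FC(F)(F)C(N[C@H]1[C@@H]2N(C1=O)[C@@H](C(=O)N(C)C[C@]([O-:9])(OCC(F)(F)F)[NH+:5]1CCCC1)C(S2(=O)=O)(C)C)=O.[nH:8]1[c:1](cccc1)=[O:3]`

O9-H8 and H5-O3 have to form, and N5-H5 and N8-H8 have to break, in this reaction: `FC(F)(F)C(N[C@H]1[C@@H]2N(C1=O)[C@@H](C(=O)N(C)C[C@]([O-:9])(OCC(F)(F)F)[NH+:5]1CCCC1)C(S2(=O)=O)(C)C)=O.[nH:8]1[c:1](cccc1)=[O:3]>>C(F)(F)(CO[C@@]([OH:9])(CN(C([C@H]1C(C)(S([C@@H]2[C@H](NC(C(F)(F)F)=O)C(N21)=O)(=O)=O)C)=O)C)[N:5]1CCCC1)F.[OH:3][c:1]1cccc[n:8]1`. Label by label, H5 leaves N5 for O3, and H8 leaves N8 for O9. Now the neighbours. On the left, N5 is the nitrogen of a five-membered ring and carries a formal plus charge, and O9 carries a formal minus charge. N5 and O9 sit on the same carbon, which also bears a trifluoroethoxy group and a methylene joined to a methylated amide nitrogen. The rest of the substrate, a four-membered lactam fused to a ring with a sulfone in it, holds none of the four bonds, so I leave it alone. In the pyridone, N8 holds H8, and C1 next to it holds O3 as a carbonyl oxygen. On the right, both formal charges are gone: O9 is a hydroxyl oxygen, N5 is a neutral amine nitrogen, and the ring carries a hydroxyl on C1. O3-C1 is drawn double in the pyridone and single in the product.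

The drawing shows a proton relay through 2-pyridone that turns a zwitterionic tetrahedral adduct into the neutral one.

That leaves plain questions for a chemist with only the drawing in hand. Do both hydrogens move in one saddle point with all four bonds changed at once? Is H5 nearer to N5 or to O3 there? Is H8 nearer to N8 or to O9? And what does the pair of transfers cost?

On the reactant side the two bonds to be broken show N5-H5 of length 1.06 Å at the reactant end of the path and N8-H8 measuring 1.04 Å at the start of the path. For those same two bonds, N8-H8 at the saddle, 1.19 Å, is shorter than N5-H5, 1.46 Å. For the two new bonds, H5-O3 in the transition structure, 1.09 Å, is shorter than O9-H8, 1.31 Å. The product side has O9-H8 measuring 1.00 Å at the path's end and H5-O3 measuring 1.00 Å at the path's product end.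

Lengths alone are a rough gauge, so bond orders come next. One note on them: Wiberg bond orders stem from GFN2-xTB. Around H5 the computed structure shows N5-H5 with a bond order of 0.24 at the transition state and H5-O3 with a bond order of 0.62. Around H8 the pair is N8-H8 with a bond order of 0.55 and O9-H8 with a bond order of 0.33. In the pyridone ring the carbon-oxygen bond shows O3-C1 with a bond order of 1.25.

Now the price of the step, and where it finishes.

Both energies and geometries were computed with the neural network potential OrbMol v2. Barriers start from the minimum on the reactant side, in gas-phase electronic energy, unless noted; at the reactant end the molecules form a single complex.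

Handing both protons across costs a barrier of 6.1 kcal/mol. The step as drawn comes out with a 0.5 kcal/mol reaction energy between the two end minima, the products lying together as one complex. One initial conformer stands behind the barrier. The potential approximates ωB97M-V in def2-TZVPD. A fit to DFT on related steps lowered the energy of the saddle point by three tenths of a kcal/mol.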